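`CO/[CH:3]=[CH:7]/[CH:5]=[CH2:9].C[C:8](C1CC1)=[S:2]`

Six atoms make up the ring in which the bonds change at the saddle point, C3, C7, C5, C9, C8 and S2, in the exo transition state with cyclopropyl as reference group, for the reaction `CO/[CH:3]=[CH:7]/[CH:5]=[CH2:9].C[C:8](C1CC1)=[S:2]>>CO[C@@H:3]1[CH:7]=[CH:5][CH2:9][C@@:8](C)(C2CC2)[S:2]1`. The step drawn here, read from left to right, is a hetero-Diels-Alder reaction of a diene with a thiocarbonyl compound.

The diene is `[CH2:9]=[CH:5]/[CH:7]=[CH:3]/OC`: a chain of four carbons running C3, C7, C5, C9, with double bonds between C3 and C7 and between C5 and C9. C3 carries a methoxy group and one hydrogen, and C9 is a bare methylene end. The partner is `C[C:8](=[S:2])C1CC1`, a thioketone: C8 is double-bonded to S2 and carries a methyl group and a cyclopropyl group. Worth keeping straight which ends pair up: the methylene end goes to the thiocarbonyl carbon, and the methoxy-bearing carbon goes to sulfur. Two bonds form, C9-C8 and C3-S2. C8-S2 drops to a single bond. C3-C7 and C5-C9 each drop to a single bond, and C5-C7 rises to a double bond. New in the product `CO[C@@H:3]1[CH:7]=[CH:5][CH2:9][C@@:8](C)(C2CC2)[S:2]1` is a six-membered ring containing sulfur. C3 now bears methoxy, hydrogen and S2; C8 now bears methyl, cyclopropyl, S2 and C9, and both are drawn as stereocentres.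

In the steps of this class two molecules meet at the saddle point; either barrier is a height above the separated molecules; energies, harmonic frequencies and geometries are from B3LYP-D3(BJ)/def2-SVP, each gas ideal, 1 atm, 298.15 K. To reach a free energy of activation the electronic barrier is corrected for zero-point energy, for thermal enthalpy and, through minus the temperature times its change, for entropy. A barrier of 22.4 kcal/mol in free energy stands beside this step's electronic barrier of 7.1 kcal/mol: the correction is +15.3 kcal/mol. Two molecules become one unit at the saddle point, so free motion turns into vibration: the entropy term alone comes to +14.4 kcal/mol. +14.7 kcal/mol is the median correction over 148 of the class's steps, and +13.8 kcal/mol to +15.8 kcal/mol holds four in five of them; the step told here lies inside that range. With only the electronic barrier of a further step in hand: add 14.7 kcal/mol, keep 1.1 kcal/mol as margin; at least four of five counted steps lay inside. Applied here the rule yields 21.8 kcal/mol, the calculation 22.4 kcal/mol; that leaves 0.6 kcal/mol, which is inside the margin.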